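What did the forecaster have to go on? Only the drawn structures, the list of bonds that change, and the question asked. The reactants are `C=C1[N-:5][N@@+:1]1(C)N` and `[H][H]`, the product is `C=C([NH2:5])[N:1](C)N`. No energy, no length and no bond order of the calculation was available to it.

What do the drawings say by themselves? In the reactant the formally anionic N5 and the formally cationic N1 share a three-membered ring with a carbon that bears an exocyclic methylene group. N1 also carries a methyl group and an amino group. In the product the ring is open, both nitrogens are neutral, and N5 holds two hydrogens. N5-Ha forms and N5-Hb forms, while N1-N5 breaks and Ha-Hb breaks.

How did the reasoning go toward a barrier? The forecaster pictured N5 as something like a masked nitrene. It reasoned that the lone pair on N5 would push into the antibonding orbital of dihydrogen while the hydrogen density would go into the orbital vacated at N1-N5. The forecaster thought that giving up the ring bond should cost little and that the loss of charge separation should make the product the better off of the two sides. The forecaster concluded that these gains should offset the price of breaking the hydrogen molecule.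

And the look of the transition state? The forecaster argued that so well prepared an addition should have an early transition state. It expected the two new bonds to nitrogen to be unequal in length there, with N5-Hb the shorter contact and N5-Ha the longer one.

Bond orders (Wiberg, IAO basis) and IAO charges are ours, at B3LYP-D3(BJ)/def2-SVP on the geometries of the RGD1 data set. The saddle point and the energies are that set's own: electronic energies at B3LYP-D3/TZVP in the gas phase, each side as the set optimised it, each molecule on its own. The set assigned the saddle point to this reaction with a trained classifier, and it reports no path followed from it at a DFT level.

How long are the two new contacts at the saddle point? The optimised structure has N5-Ha measuring 1.37 Å at the transition state. On that distance, the forecast of 1.55 Å for N5-Ha was 0.18 Å too long. Its partner appears as N5-Hb measuring 1.69 Å. The forecast of 1.30 Å for N5-Hb was 0.39 Å too short. The two breaking bonds complete the geometry, with N1-N5 measuring 1.97 Å and Ha-Hb measuring 0.83 Å.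

How far has each bond come? For the ring bond, N1-N5 stands at 63% of its change in bond order, and Ha-Hb stands at 41% of its change in bond order. For the bonds to nitrogen, N5-Ha stands at 38% of its change in bond order, and N5-Hb stands at 31% of its change in bond order. Over the set, the four forming and breaking bonds have made 43% of their change in bond order on average. As to where the saddle point stands, the blind forecast that the transition state would be early does not hold: the transition state is central.

How do the two sides compare in energy? The calculation finds a reaction energy that comes to -88.6 kcal/mol. The way back faces a reverse barrier above the product that comes to 107.7 kcal/mol.

How high is the climb in the forward direction? It comes out as a barrier above the separate reactants that comes to 19.1 kcal/mol. The blind forecast of 21.0 kcal/mol for the barrier was 1.9 kcal/mol too high, which counts as a hit. A second calculation, at the more reliable ωB97M-V/def2-TZVP//B3LYP-D3(BJ)/def2-SVP and with each molecule at its lowest located minimum, gives this step a forward barrier of 29.9 kcal/mol.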